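`Clc1ccc([N:7]=[N+:2]=[N-:3])cc1.C[C:6](C=O)=[CH2:8]`

The question is which bonds change in this step, what its transition state looks like and how high its barrier is. In the drawn structures, N7 bears the chlorine-carrying aryl ring and N2 stands between N7 and N3, while C6 bears a methyl group and the aldehyde group and C8 is a methylene end. The step as drawn is `Clc1ccc([N:7]=[N+:2]=[N-:3])cc1.C[C:6](C=O)=[CH2:8]>>C[C@:6]1(C=O)[N:3]=[N:2][N:7](c2ccc(Cl)cc2)[CH2:8]1`.

As drawn, from left to right, this step is a 1,3-dipolar cycloaddition of an azide to an alkene.

Partner A is `[N-:3]=[N+:2]=[N:7]c1ccc(Cl)cc1`, which bears N2, N3 and N7, and partner B is `[CH2:8]=[C:6](C)C=O`, which bears C6 and C8. Bond orders are Wiberg bond orders in the IAO basis and charges are IAO charges, at B3LYP-D3(BJ)/def2-SVP.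

In the drawing, N7-C8 and N3-C6 form, and these new bonds close a ring of five atoms. C8-C6 drops to a single bond, and N7-N2 drops to a single bond.

From the structures alone, the forecaster reasoned that conjugation with the aldehyde group would lower the empty orbital of the alkene. It thought that the chlorine on the aryl ring would pull slightly on the azide, so the pairing should not be strongly polarized. The forecaster judged additions of this kind intrinsically slow, and it guessed its barrier from that balance. The forecaster expected the open, unsubstituted end C8 to carry the larger share of the empty orbital. It expected N7 to carry a large share of the occupied orbital, so N7-C8 should be the more advanced bond. The forecaster thought that the methyl and aldehyde groups on C6 would impede the approach of N3, and it expected N3-C6 to be the longer contact at the transition state.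

Now the transition state itself. The optimised structure has 2.06 Å for N7-C8 and 2.26 Å for N3-C6 at the transition state. The forecast of 2.10 Å for N7-C8 is 0.04 Å longer than the calculated value and counts as a hit. At the other contact, the forecast of 2.40 Å for N3-C6 is 0.14 Å longer than the calculated value and counts as a hit.

How far have the two forming bonds come? N7-C8 has made 39% of its change in bond order, and N3-C6 has made 30% of its change in bond order. The calculation assigns a synchronicity of 0.87 at the transition state. As to the pair of forming bonds, the blind forecast that N7-C8 would be further along than N3-C6 at the transition state has the numbers leaning its way: they put N7-C8 ahead, though not by enough on every measure for a firm call.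

Where does this point lie between the two ends? This is an early transition state, and the path runs in one stage.

Energies come next, and unless the sentence names something else, read every energy as electronic energy at M06-2X/def2-TZVP on geometries from B3LYP-D3(BJ)/def2-SVP in the gas phase and every barrier as measured from the complex of the two partners. The climb in this step is a barrier of 24.1 kcal/mol in electronic energy above the complex of the two partners at M06-2X/def2-TZVP//B3LYP-D3(BJ)/def2-SVP in the gas phase. The blind forecast of 20.0 kcal/mol for the barrier in electronic energy above the complex of the two partners at M06-2X/def2-TZVP//B3LYP-D3(BJ)/def2-SVP in the gas phase lies 4.1 kcal/mol under the calculated value.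

What does it cost to bend each partner into shape? The electronic distortion energy of partner A at B3LYP-D3(BJ)/def2-SVP in the gas phase, 19.6 kcal/mol, is larger than that of partner B, 9.7 kcal/mol. Next comes an electronic interaction energy of -15.6 kcal/mol between the two distorted partners at the transition state at B3LYP-D3(BJ)/def2-SVP in the gas phase.

Where does the step end? The path closes with a reaction energy that comes to -22.3 kcal/mol in electronic energy between the minima at the two ends of the path at M06-2X/def2-TZVP//B3LYP-D3(BJ)/def2-SVP in the gas phase.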